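In `CC(=O)O/[CH:4]=[CH:6]\[CH:7]=[CH2:9].N#C[C:5]#[CH:8]>>CC(=O)O[C@@H:4]1[CH:6]=[CH:7][CH2:9][C:5](C#N)=[CH:8]1`, two bonds have to be made, C9-C5 and C4-C8. Nothing has to be broken outright; the other changes are among the multiple bonds. As drawn, from left to right, this step is a Diels-Alder reaction with an alkyne as the dienophile.

The left side holds two molecules. The diene `[CH2:9]=[CH:7]/[CH:6]=[CH:4]\OC(C)=O` is a chain of four carbons, C4, C6, C7 and C9, with double bonds at C6-C4 and C9-C7. C9 is a methylene end, and C4 carries one hydrogen and the oxygen of an acetate ester. That oxygen and C7 are drawn cis across C6-C4. The alkyne `[CH:8]#[C:5]C#N` has its triple bond between C5 and C8: C5 bears the cyano group, C8 a hydrogen.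

The right side holds one molecule, `CC(=O)O[C@@H:4]1[CH:6]=[CH:7][CH2:9][C:5](C#N)=[CH:8]1`, with a ring of six carbons in the order C4, C6, C7, C9, C5, C8. C9-C5 is a new bond from the methylene end to the carbon with the cyano group, and C4-C8 is a new bond from the oxygen-bearing carbon to the carbon with the hydrogen. C6-C4 drops to a single bond, and C9-C7 drops to a single bond. C7-C6 rises to a double bond. C5-C8 is drawn triple on the left and double on the right. C4 now carries four different groups, and the drawing gives it one definite handedness.

Electronic energies in the gas phase are used throughout; one set of geometries, optimised at B3LYP-D3(BJ)/def2-SVP, serves both levels; reaction energies are differences between the separate, relaxed molecules of the two sides. For this step the calculation gives a reaction energy of -64.6 kcal/mol at B3LYP-D3(BJ)/def2-SVP and of -59.3 kcal/mol at B3LYP-D3(BJ)/def2-TZVP; that is a shift of +5.3 kcal/mol. Over 121 counted steps of this class, the shift has a median of +5.7 kcal/mol, eight of ten from +4.9 kcal/mol to +8.3 kcal/mol; this step is among those counted and lies inside that span. With a further step of this class in hand, its reaction energy at B3LYP-D3(BJ)/def2-SVP plus 5.7 kcal/mol stands for the one at B3LYP-D3(BJ)/def2-TZVP; the margin is 2.6 kcal/mol, as far as that span reaches from the median; the margin tells how well the one level can stand in for the other in this class, not how accurate either is. On this step: -64.6 kcal/mol plus 5.7 kcal/mol gives -58.9 kcal/mol; the value computed at B3LYP-D3(BJ)/def2-TZVP is -59.3 kcal/mol; the difference, 0.4 kcal/mol, is inside the margin.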